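I read the structures first: `CC(C)C[c:3]1[n:7][n:1][cH:10][n:5][n:4]1.CO[C:6]#[CH:8]>>CO[C:6]1=[CH:8][C@@:3]2(CC(C)C)[N:7]=[N:1][C@@H:10]1[N:5]=[N:4]2`. The six-membered ring holds four nitrogens and two carbons, C3 and C10. C3 carries the isobutyl group. C10 carries only a hydrogen. On the alkyne, C6 bears the methoxy group through its oxygen, and C8 bears a hydrogen.

As drawn, from left to right, this step is a Diels-Alder reaction of an azine with an alkyne.

Two bonds form: C3-C8 and C10-C6. C8-C6 drops to a double bond. N4-N5 and N7-N1 rise to double bonds.

What should the structures alone promise? The forecaster reasoned that the methoxy oxygen would push electron density onto C8. C8 would then reach for the electrophilic ring carbon C3. The forecaster expected the isobutyl group on C3 to slow the step a little. The unsubstituted C10 should keep the ring reactive. The strong donor on the alkyne should make up for a good deal of an alkyne's reluctance. For the overall energy, the ring would give up its stabilization and the alkyne would give up one pi bond. Two new carbon-carbon sigma bonds should outweigh that loss, and the product should lie clearly below the reactants.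

Now the climb itself. Unless something else is named, barriers are counted from the separated molecules and given in electronic energy, in the gas phase, at ωB97M-V/def2-TZVP//B3LYP-D3(BJ)/def2-SVP. The calculation gives a barrier of 16.8 kcal/mol in electronic energy above the separated molecules at ωB97M-V/def2-TZVP//B3LYP-D3(BJ)/def2-SVP in the gas phase. The blind forecast of 17.0 kcal/mol for the barrier in electronic energy above the separated molecules at ωB97M-V/def2-TZVP//B3LYP-D3(BJ)/def2-SVP in the gas phase proved 0.2 kcal/mol too high, which counts as a hit.

Where do I start counting? The step also needs a barrier of 22.1 kcal/mol in electronic energy above the complex of the two partners at ωB97M-V/def2-TZVP//B3LYP-D3(BJ)/def2-SVP in the gas phase. I check the gap between the two zeros next. Counted from the complex of the two partners the barrier in electronic energy at B3LYP-D3(BJ)/def2-SVP in the gas phase is 7.3 kcal/mol higher than counted from the separated molecules. The depth of the complex is no sharp number here: in a double-zeta basis close partners borrow each other's basis functions, and that lowers both the complex and the transition state by a few kcal/mol against the separated molecules.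

Now I keep the structures fixed and change the method. Level after level on the same structures (the saddle point and the minima on both sides, from B3LYP-D3(BJ)/def2-SVP), the barrier in electronic energy above the separated molecules in the gas phase reads 12.8 kcal/mol at B3LYP-D3(BJ)/def2-SVP, 19.2 kcal/mol at B3LYP/6-31G(d), 10.0 kcal/mol at PBE0-D3(BJ)/def2-SVP, 19.8 kcal/mol at ωB97X-D/def2-TZVP and 16.8 kcal/mol at ωB97M-V/def2-TZVP. I take the shifts one at a time, each against the level of the geometry. From B3LYP-D3(BJ)/def2-SVP to B3LYP/6-31G(d)//B3LYP-D3(BJ)/def2-SVP the barrier, counted from the separated molecules, rises by 6.4 kcal/mol; both barriers are in electronic energy in the gas phase. Next comes the second hybrid functional on the small basis. From B3LYP-D3(BJ)/def2-SVP to PBE0-D3(BJ)/def2-SVP//B3LYP-D3(BJ)/def2-SVP the barrier, counted from the separated molecules, falls by 2.8 kcal/mol; both barriers are in electronic energy in the gas phase. The third shift is this one. From B3LYP-D3(BJ)/def2-SVP to ωB97X-D/def2-TZVP//B3LYP-D3(BJ)/def2-SVP the barrier, counted from the separated molecules, rises by 7.0 kcal/mol; both barriers are in electronic energy in the gas phase.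

Last come the continuum models. I begin with the first solvent. Going from the gas phase to a conductor-like polarizable continuum model of acetonitrile at B3LYP-D3(BJ)/def2-SVP, in electronic energy, moves the barrier, counted from the separated molecules, by 0.9 kcal/mol: the two values count as about the same. Then I try the second model for that same solvent. Going from the gas phase to the SMD (solvation model based on density) continuum model of acetonitrile at B3LYP-D3(BJ)/def2-SVP, in electronic energy, raises the barrier, counted from the separated molecules, by 2.3 kcal/mol. Now the other solvent, with the same two models. Going from the gas phase to a conductor-like polarizable continuum model of toluene at B3LYP-D3(BJ)/def2-SVP, in electronic energy, moves the barrier, counted from the separated molecules, by 0.7 kcal/mol: the two values count as about the same. I commit to the last of the four. Going from the gas phase to the SMD (solvation model based on density) continuum model of toluene at B3LYP-D3(BJ)/def2-SVP, in electronic energy, raises the barrier, counted from the separated molecules, by 2.5 kcal/mol.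

Where does the step lead? The path ends with a reaction energy of -39.6 kcal/mol in electronic energy between the minima at the two ends of the path at B3LYP-D3(BJ)/def2-SVP in the gas phase. The calculation adds a reaction energy of -41.8 kcal/mol in electronic energy between the minima at the two ends of the path at ωB97M-V/def2-TZVP//B3LYP-D3(BJ)/def2-SVP in the gas phase. The two sides show a reaction energy of -47.2 kcal/mol in electronic energy between the separate, relaxed molecules of the two sides at ωB97M-V/def2-TZVP//B3LYP-D3(BJ)/def2-SVP in the gas phase. The blind forecast of -31.0 kcal/mol for the reaction energy in electronic energy between the separate, relaxed molecules of the two sides at ωB97M-V/def2-TZVP//B3LYP-D3(BJ)/def2-SVP in the gas phase proved 16.2 kcal/mol too high.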